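Look at `c1ccc[c:1](c1)[CH2:4][N:3]([C:6](=[O:8])[c:2]1sc(n[c:5]1C)N)[CH2:7]c1ccccc1`, molecule A, and begin at the amino group on its thiazole ring. Cross the ring past the sulfur to C2, step out to the carbonyl carbon C6, which bears O8, and you reach N3, which carries the benzyl groups through C4 and C7. Now take `[C:14](=[O:13])([N:12]([CH2:15]c1ccc(-n2cncn2)cc1)[CH2:11][C:10]([NH:9]C)=O)[CH2:16]Sc1ccccc1Cl`, molecule B, and begin at the chlorophenyl ring. Its sulfur leads to C16, then to the carbonyl carbon C14 with O13, then to N12, which carries C15, a benzyl group ending in a triazole ring, and C11, which leads to C10 and an amide whose nitrogen holds H9.

Which of the pair turns over the lower barrier, you ask? The origin of both geometries and energies is a neural network potential named OrbMol v2. Both drawings put the same unit at the moving part: a carbonyl carbon bonded to a nitrogen that holds a pair of carbon arms. In each the step is a rotation about the carbon-nitrogen bond in a tertiary amide. The surroundings part ways: C6 is bonded to an aromatic ring carbon and C14 to a chain carbon, and the arms on N3 are both benzyl, while those on N12 are unlike. The molecules differ in more than the groups next to the axis.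

Start with the arms on N3. In the form it leaves C7 of molecule A stands on the side of O8, and in the form it reaches C4 does. C7 and C4 of molecule A are alike in the drawing, so any gap between the ends comes from the shape of the rest. Now follow the bond itself. C6-N3 of molecule A moves from 1.37 Å through 1.44 Å at the transition state to 1.37 Å. Then read the arms against the oxygen. At the transition state the torsion O8-C6-N3-C4 of molecule A comes to 65°; it is about 155° in the form it leaves and about 5° in the form it reaches. The dihedral angle O8-C6-N3-C7 of molecule A is about -5° in the form it leaves, -67° at the transition state and about -150° in the form it reaches. At the saddle point both groups on N3 of molecule A lean toward O8, one on each face of the carbonyl plane. At the saddle point the total of the bond angles around N3 of molecule A comes to about 340°; it is 357° in the form it leaves and 355° in the form it reaches. Look outward to the thiazole ring. The group joined through C2-C6 of molecule A turns as well: the tilt about C2-C6, counted from flat, of molecule A moves from about 40° through about 0° at the saddle to about 45°. C6-C2 of molecule A moves from 1.48 Å through 1.45 Å at the saddle to 1.49 Å. Look outward to the phenyl ring on C4. A turn about N3-C4 of molecule A comes with the motion: the dihedral angle C6-N3-C4-C1 of molecule A moves from about 130° through 166° in the transition state to about 145°. Now the energies. The zero is the starting form, with gas-phase electronic energy. The step takes a climb of 11.2 kcal/mol to the saddle point for molecule A. One starting conformer of each molecule was followed. The end of molecule A lies at 0.7 kcal/mol against the start, which counts as level. The potential imitates ωB97M-V in def2-TZVPD.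

Turn to the other drawing, where the arms carry different ends. C11 and C15 of molecule B trade places: C11 is on the side of O13 in the form it leaves, C15 in the form it reaches. The dihedral angle O13-C14-N12-C11 of molecule B is about 5° in the form it leaves, 71° at the saddle and about 170° in the form it reaches. The dihedral angle O13-C14-N12-C15 of molecule B goes from about -170° in the form it leaves to -75° in the transition state and to about -5° in the form it reaches. At the saddle point C11 and C15 of molecule B straddle the carbonyl plane and lean toward O13. In the form it leaves C14-N12 of molecule B is 1.36 Å, at the saddle point 1.43 Å, in the form it reaches 1.37 Å. The total of the bond angles around N12 of molecule B moves from 360° through about 350° at the saddle point to 360°. At the transition state C14-O13 of molecule B comes to 1.21 Å; it is 1.23 Å in the form it leaves and 1.22 Å in the form it reaches. C14-C16 of molecule B keeps the value 1.51 Å from start to end. Now find the far amide, at the end of the arm through C11 and C10, whose nitrogen holds the hydrogen. The distance H9···O13 of molecule B goes from 2.1 Å in the form it leaves to 2.0 Å at the transition state and to 3.3 Å in the form it reaches. A turn about C10-C11 of molecule B comes with the motion. The same measure gives a saddle point 19.2 kcal/mol above the start for molecule B. The second minimum of molecule B sits 1.2 kcal/mol above the first. Each molecule has a single located saddle point here, and more may exist. The profile also holds a return barrier of molecule B of 18.0 kcal/mol. Molecule A passes over a barrier 8.0 kcal/mol lower than that of molecule B.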